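`O=C1/C(=C/c2ccc(Cl)cc2Cl)SC(=S)N1CCC(=O)[O-:7].[CH3:2][Cl:8]`

Two bonds have to change, O7-C2 and C2-Cl8, and the reaction as drawn is `O=C1/C(=C/c2ccc(Cl)cc2Cl)SC(=S)N1CCC(=O)[O-:7].[CH3:2][Cl:8]>>O=C1/C(=C/c2ccc(Cl)cc2Cl)SC(=S)N1CCC(=O)[O:7][CH3:2].[Cl-:8]`. O7-C2 forms. C2-Cl8 breaks. The step drawn here, read from left to right, is a displacement of halide from an alkyl halide by a carboxylate.

What sits on the reacting atoms? C2 carries three hydrogens and Cl8. O7 belongs to the carboxylate group, whose carbon is linked through two methylene groups to the ring nitrogen. That five-membered ring, with its sulfur, its carbonyl and thiocarbonyl groups and its dichlorophenyl-bearing side chain, appears unchanged on both sides of the drawing. On the left O7 bears the negative charge, and on the right the chloride bears it.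

Three things remain open. What are the two bond lengths on either side and at the transition state? How much bonding do those distances carry? Which partner gives electrons? The two outer structures show C2-Cl8 measuring 1.81 Å at the reactant end of the path and O7-C2 measuring 1.44 Å at the product end of the path. Between O7, C2 and Cl8 the optimised structure has O7-C2 at 2.01 Å and C2-Cl8 at 2.24 Å at the transition state.

Distances alone leave the amount of bonding open. Here, by bond order is meant the Wiberg bond order from GFN2-xTB, by charge the GFN2-xTB charge, on the potential's geometries. The calculation finds an O7-C2 bond order of 0.35 at the transition state and a C2-Cl8 bond order of 0.53.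

Now the electrons: which way do they go between the partners? The substrate has given up charge at the transition state, and the chloromethane has taken up charge at the transition state.

How high is the step? Unless something else is named, barriers are counted from the complex of the two partners and given in electronic energy, in the gas phase, from OrbMol v2. The level is a learned one: OrbMol v2, a neural network potential that copies ωB97M-V/def2-TZVPD; only one starting conformer was followed. The calculation puts this step at a barrier of 17.2 kcal/mol.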